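The structures as drawn, `[CH:3]#[N+:7][CH2-:9].C[C:6]1=[CH:1]C1>>C[C@@:6]12C[C@@H:1]1[CH:3]=[N:7][CH2:9]2`, put one hydrogen on C3, two hydrogens on C9, one hydrogen on C1 and a methyl group on C6. As drawn, from left to right, this step is a 1,3-dipolar cycloaddition of a nitrile ylide to an alkene. The nitrile ylide is an open chain of three heavy atoms, C3, N7 and C9. C3 stands at one end of this chain and is joined to N7 by a triple bond. N7 bears the formal positive charge and has a single bond to C9, the methylene end, which bears the formal negative charge. Hydrogen is the one substituent on the carbons of this chain. The alkene is a methylcyclopropene: a three-membered ring of C1, C6 and one unlabelled methylene carbon, with the double bond between C1 and C6. Of these two alkene carbons, C6 carries the methyl group and C1 carries a hydrogen, and the unlabelled methylene carbon is bonded to each of them. The labels pair the ends of the chain with the alkene carbons: C3 with C1, and C9 with C6. Two bonds form, C3-C1 and C9-C6, so the methylene end of the chain is joined to the methyl-bearing carbon, and the other end to the carbon that bears hydrogen. C1-C6 drops to a single bond. No bond breaks in the step as drawn. The product carries no formal charges. New in it is a five-membered ring of C1, C3, N7, C9 and C6, which shares C1-C6 with the three-membered ring of the alkene. C3 now bears one hydrogen and a double bond to N7, C9 is a ring methylene between N7 and C6, C6 is a quaternary carbon with its methyl group, and C1 is a ring-fusion carbon with its hydrogen. B3LYP-D3(BJ)/def2-SVP for energies, geometries and harmonic frequencies alike, ideal gases at 298.15 K and 1 atm each; in this class two molecules meet at the saddle point, and barriers count from the separated molecules. Added here are the changes in zero-point energy and thermal enthalpy and the entropy term, which is minus the temperature times the change in entropy. The barrier goes from 2.9 kcal/mol in electronic energy to 15.8 kcal/mol in free energy: by +12.9 kcal/mol. By itself the entropy term is +12.2 kcal/mol: two molecules that moved freely are one unit at the saddle point, and that motion is now vibration. Four in five of 104 counted reactions of the class show a correction from +12.6 kcal/mol to +13.8 kcal/mol, median +13.2 kcal/mol; here it lies inside that range. A margin of 0.6 kcal/mol around the electronic barrier plus 13.2 kcal/mol took in at least four in five of these reactions: keep it for a further reaction. This reaction's own sum, 16.1 kcal/mol, misses the computed 15.8 kcal/mol by 0.3 kcal/mol: inside the margin.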